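`[H]/[N:3]=[N:1]\C(N)=[CH:6]\O`

Two bonds carry this step: C6-H6 breaks and N1-H6 forms. The starting material is `[H]/N=N\C(N)=C\O`, with labels `[H]/[N:3]=[N:1]\C(N)=[CH:6]\O`. C6 is the alkene carbon that holds the hydroxyl group and H6. Its neighbour, the carbon with the amino group, is bonded to N1, and N1 is double-bonded to N3. H6 therefore has to travel from C6 across that one carbon to N1. The product is drawn as `[H]/[O+]=[C-:6]/C(=[NH2+])[NH:1][NH-:3]`, with formal charges on several atoms: C6 is left negative next to a positive oxygen, the amino group has become a positive iminium nitrogen, and N3 is negative. In the drawing N1-N3 drops to a single bond, as does the bond from C6 to its neighbouring carbon, while the bond from C6 to oxygen rises to a double bond.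

At the saddle point the reacting atoms form a ring of four atoms. All structures along the path were optimised at B3LYP-D3(BJ)/def2-SVP, and the other levels are single points on those same structures.

For a chemist who wants to quote a barrier for this hydrogen shift, the practical questions are these. How high is the climb? How much does the figure move when the level is changed?

A word on conventions comes before any energy: unless something else is named, an energy here is an electronic energy at B3LYP-D3(BJ)/def2-SVP in the gas phase, and a barrier is counted from the minimum at the reactant end of the path.

The shifts are told ahead of the barriers. Going to the next level in line, set against B3LYP-D3(BJ)/def2-SVP, M06-2X/def2-TZVP//B3LYP-D3(BJ)/def2-SVP raises the barrier, counted from the minimum at the reactant end of the path, by 4.4 kcal/mol, both in electronic energy in the gas phase. For the third level, set against B3LYP-D3(BJ)/def2-SVP, ωB97M-V/def2-TZVP//B3LYP-D3(BJ)/def2-SVP raises the barrier, counted from the minimum at the reactant end of the path, by 3.9 kcal/mol, both in electronic energy in the gas phase.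

Now the barriers themselves, in the same order of levels: the barrier in electronic energy above the minimum at the reactant end of the path in the gas phase, always with the saddle point and the minima on both sides as optimised at B3LYP-D3(BJ)/def2-SVP, comes to 51.2 kcal/mol at B3LYP-D3(BJ)/def2-SVP, 55.6 kcal/mol at M06-2X/def2-TZVP and 55.1 kcal/mol at ωB97M-V/def2-TZVP.

What about the energy of the charged product against the starting material? The geometry's own level yields a reaction energy of 34.7 kcal/mol in electronic energy between the minima at the two ends of the path at B3LYP-D3(BJ)/def2-SVP in the gas phase. The second level in line returns a reaction energy of 37.8 kcal/mol in electronic energy between the minima at the two ends of the path at M06-2X/def2-TZVP//B3LYP-D3(BJ)/def2-SVP in the gas phase. With the third, the calculation arrives at a reaction energy of 37.3 kcal/mol in electronic energy between the minima at the two ends of the path at ωB97M-V/def2-TZVP//B3LYP-D3(BJ)/def2-SVP in the gas phase.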